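Four bonds have to change in the step drawn as `COC(=O)C[NH2+:3][BH3-:5].CC(C)(Cl)[CH:9]=[O:8]>>COC(=O)C[NH:3][BH2:5].CC(C)(Cl)[CH2:9][OH:8]`: H3-O8 and H5-C9 form, while H3-N3 and B5-H5 break. The two hydrogens start on neighbouring atoms of one molecule, `COC(=O)C[NH2+:3][BH3-:5]`: H3 is bonded to N3, which bears the formal positive charge, and H5 to B5, which bears the formal negative charge. N3 also carries a methylene carbon, and that carbon is joined to the methyl ester group, which is drawn alike on both sides. The second molecule, `CC(C)(Cl)[CH:9]=[O:8]`, holds the carbonyl group: C9 is double-bonded to O8 and carries one hydrogen, and its other neighbour is a carbon bearing chlorine and two methyl groups. H3 has to reach O8 and H5 has to reach C9, so both ends of the carbonyl group take up a hydrogen. As drawn, C9-O8 drops to a single bond in `CC(C)(Cl)[CH2:9][OH:8]`, and N3 remains bonded to B5 in `COC(=O)C[NH:3][BH2:5]`, where neither atom bears a formal charge.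

The step drawn here, read from left to right, is a transfer of two hydrogens from an amine borane to a carbonyl group.

The open matters are how high the barrier is, where the transition state lies, and what the four bonds look like there. The level is B3LYP-D3(BJ)/def2-SVP in the gas phase, the energies are given in electronic energy and a barrier is counted from the complex of the two partners, unless something else is named. The charges are IAO charges and the bond orders are of Wiberg's kind, in the IAO basis.

Along the path the atoms to watch are H3, with its bonds to N3 and O8, and H5, with its bonds to B5 and C9: 1% of the way along the stretch of the path in which the bonds change, the electronic energy at B3LYP-D3(BJ)/def2-SVP in the gas phase lies 4.2 kcal/mol above the complex of the two partners; H3-O8 measures 1.81 Å (bond order 0.07), H5-C9 measures 2.05 Å (0.07), H3-N3 measures 1.03 Å (0.82), B5-H5 measures 1.23 Å (0.90). How high is the barrier? The calculation finds a barrier of 8.2 kcal/mol in electronic energy above the complex of the two partners at B3LYP-D3(BJ)/def2-SVP in the gas phase. Beside it stands a barrier of 11.5 kcal/mol in electronic energy above the complex of the two partners at ωB97M-V/def2-TZVP//B3LYP-D3(BJ)/def2-SVP in the gas phase.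

Where does the transition state lie? The transition state lies at 43% of the stretch of the path in which the bonds change. What lengths and bond orders do H3-O8, H5-C9, H3-N3 and B5-H5 have there? 43% of the way along the stretch of the path in which the bonds change, the electronic energy at B3LYP-D3(BJ)/def2-SVP in the gas phase lies 8.2 kcal/mol above the complex of the two partners; H3-O8 measures 1.44 Å (bond order 0.24), H5-C9 measures 1.41 Å (0.40), H3-N3 measures 1.11 Å (0.65), B5-H5 measures 1.35 Å (0.54). How far have the four bonds come at this point? Early or late is judged here by the bond orders: on average the four forming and breaking bonds have come 34% of their way at the transition state (early under 40%, late over 60%), which makes it early; the place on the way, in per cent of the stretch, is a second measure. The path has a single stage.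

Now H3-O8 and H5-C9 are the bonds to look at, with H3-N3 and B5-H5 beside them: 73% of the way along the stretch of the path in which the bonds change, the electronic energy at B3LYP-D3(BJ)/def2-SVP in the gas phase lies 8.3 kcal/mol below the complex of the two partners; H3-O8 measures 0.98 Å (bond order 0.75), H5-C9 measures 1.11 Å (0.82), H3-N3 measures 1.69 Å (0.12), B5-H5 measures 1.71 Å (0.12). At 73% of that stretch the path is not yet at its end: the energy there lies 11.8 kcal/mol above the minimum at the product end of the path. The calculation assigns the step a reaction energy of -20.1 kcal/mol in electronic energy between the minima at the two ends of the path at B3LYP-D3(BJ)/def2-SVP in the gas phase.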